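`C[C:3]1=[CH:4][C:8](=O)[C@H:2]1Oc1ccccc1`

A phenoxy group and a hydrogen sit on C2, a methyl group sits on C3, and the carbonyl carbon C8 stands right next to C2 in the reaction as drawn: `C[C:3]1=[CH:4][C:8](=O)[C@H:2]1Oc1ccccc1>>C/[C:3]([CH:4]=[C:8]=O)=[CH:2]\Oc1ccccc1`.

As drawn, from left to right, this step is an electrocyclic ring opening of a cyclobutenone to a vinylketene.

The reactant is a four-membered carbon ring with a ketone oxygen on one of its ring carbons. C2 is the saturated ring carbon: it is bonded to C3 and to C8, bears the oxygen of the phenoxy group and one hydrogen, and is the one stereocentre drawn in the molecule. C3 and C4 are joined by the double bond of the ring. C3 carries the methyl group, and C4 carries one hydrogen. C8 stands between C4 and C2 and bears the carbonyl oxygen. Each of the three substituents is attached directly to a reacting atom: the phenoxy oxygen to C2, the methyl carbon to C3, the carbonyl oxygen to C8. The phenyl ring is joined to C2 through that oxygen, and none of its own bonds changes. The methyl group also keeps all its bonds.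

Four bonds between the ring carbons change in this step. C8-C2 breaks, and that is the one bond lost from the skeleton. C8-C4 rises to a double bond, C3-C2 rises to a double bond, and C4-C3 drops to a single bond. No new bond appears between atoms that were apart in the reactant.

The product is an open chain with a ketene at one end: C8 bears its oxygen and a double bond to C4. At the other end, C2 bears the phenoxy group and its hydrogen on a new double bond to C3, and the stereocentre at C2 is gone.

Both barriers count from the reactant at its lowest located minimum, at B3LYP-D3(BJ)/def2-SVP, with geometries and harmonic frequencies of that level, as an ideal gas at 298.15 K and 1 atm; in this class one molecule passes through the saddle point. From electronic to Gibbs free energy a barrier adds three changes: zero-point energy, thermal enthalpy, and entropy times minus the temperature. In electronic energy 22.5 kcal/mol, in free energy 20.1 kcal/mol: this reaction's correction comes to -2.4 kcal/mol. The entropy term alone comes to -0.6 kcal/mol: a single molecule keeps its translation and nearly all its rotation on the way to the saddle point. 606 reactions counted for the class: a median correction of -1.8 kcal/mol, four in five between -2.4 kcal/mol and -1.3 kcal/mol; here it lies at the lower end of that range. What to try on a further reaction of the class: take off 1.8 kcal/mol, allow a margin of 0.6 kcal/mol; at least four cases in five stayed inside that. 22.5 kcal/mol less 1.8 kcal/mol leaves 20.7 kcal/mol; computed: 20.1 kcal/mol; the gap, 0.6 kcal/mol, lies inside the margin.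

How often such an estimate holds was counted on some computed cases of the class; for further cases it may hold less often.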